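The reactant side as drawn is one chain that carries an imine group at one end and, two carbons along, a carbon holding an amino group, a hydroxyl group and a hydrogen. A methyl-bearing carbon links the two ends.

`[H]/[N:9]=[C:8](\C)C(C)[CH:3](N)[OH:5]>>CC([CH:8](C)[NH2:9])[C:3](N)=[O:5]`

On the product side the imine has become an amine and the hydroxyl-bearing carbon a primary amide. Two bonds form, C8-H3 and N9-H5, and two bonds break, C3-H3 and O5-H5. The reacting atoms form a ring of six atoms at the transition state.

In the order reactant end of the path, transition state, product end, the bonds that change have these Wiberg orders (IAO basis, at B3LYP-D3(BJ)/def2-SVP): C8-H3 0.00, 0.23, 0.92; N9-H5 0.10, 0.69, 0.88; C3-H3 0.92, 0.52, 0.00; O5-H5 0.77, 0.20, 0.04; C3-O5 0.97, 1.35, 1.68; C8-N9 1.91, 1.49, 1.03.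

O5-H5 is the bond of the hydroxyl group, and C8-H3 joins the imine carbon to the hydrogen that comes from the carbinol carbon. In the calculation, among the bonds that form or break the one furthest along at the transition state is O5-H5, which breaks, at 78% of its change in bond order; the one least far along is C8-H3, which forms, at 25%.

The transition state has a single imaginary frequency of 1170i cm-1; of the stretching of the four forming and breaking bonds in that mode C3-H3 makes up the largest share, 59%.

Atom by atom, the IAO charge, at B3LYP-D3(BJ)/def2-SVP, in e at the reactant end of the path, the transition state, the product end: H3 0.10, -0.14, 0.08; C3 0.21, 0.35, 0.43; O5 -0.59, -0.59, -0.50; H5 0.33, 0.29, 0.25; N9 -0.43, -0.40, -0.57; C8 0.21, 0.23, 0.04.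

H3 is the hydrogen drawn on the carbon that bears the amino and hydroxyl groups, and in the product it is drawn on the former imine carbon. The computed charges show that H3 is more negative at the transition state than at either end of the path: by 0.24 e than at the reactant end, by 0.22 e than at the product end.

C3 is the carbon that H3 leaves, the one that ends as the carbonyl carbon of the amide. On the same path, among the named atoms C3 has become more positive by 0.14 e on the way to the transition state, more than any other.

The Wiberg orders of an atom's own changing bonds, summed at the reactant end of the path, then at the transition state, then at the product end: H3 (C8-H3 and C3-H3): 0.92, 0.75, 0.92, with its lowest value at the transition state; C3 (C3-H3 and C3-O5): 1.89, 1.87, 1.68, with a value at the transition state that is neither its lowest nor its highest by as much as 0.10.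

Where a labelled atom with two or more changing bonds is more negative at the transition state than at either end of the path, the sum of these bonds' orders is lowest at the transition state, by 0.10 or more against both ends, in 95 of every 100 such atoms in the steps computed for this set as this one was, neither lowest nor highest by that much in 5, and highest in 0; H3 belongs to the 95 with the lowest sum at the transition state.

For the passage of H3 and H5 across the chain the calculation gives a 52.5 kcal/mol barrier in electronic energy above the minimum at the reactant end of the path at ωB97M-V/def2-TZVP//B3LYP-D3(BJ)/def2-SVP in the gas phase.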